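`CO[B:1](OC)[CH2:6]/[CH:5]=[CH:7]\C.FC(F)(F)[CH:4]=[O:3]`

Two methoxy groups sit on boron B1, and B1 sits on the methylene carbon C6. C6 is joined to C5, C5 carries a double bond to C7, and C7 bears a methyl group. On the other partner, the aldehyde carbon C4 carries a trifluoromethyl group and a double bond to O3. The step as drawn is `CO[B:1](OC)[CH2:6]/[CH:5]=[CH:7]\C.FC(F)(F)[CH:4]=[O:3]>>CO[B:1](OC)[O:3][C@@H:4](C(F)(F)F)[C@@H:7](C)[CH:5]=[CH2:6]`.

The step drawn here, read from left to right, is an allylboration of an aldehyde.

Reading the two sides, C7-C4 forms, B1-O3 forms and C6-B1 breaks. C5-C6 rises to a double bond, and C7-C5 and C4-O3 each drop to a single bond. The boron keeps both methoxy groups and ends up on O3, and the methyl-bearing C7 ends up bonded to C4. At the transition state the reacting atoms form a ring of six atoms, a chair.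

The forecaster reasoned that boron would have to accept oxygen before it could release carbon, so B1-O3 should change before C6-B1. It expected an early transition state because the aldehyde should be activated and the reaction should run downhill toward the stable boron-oxygen linkage. It pictured a single stage with no hidden intermediate, since cyclic electron flow should let the bonds form and break on one continuous descent. It judged the barrier from the activated aldehyde and the boronic ester.

From here on, unless something else is named, an energy here is an electronic energy at B3LYP-D3(BJ)/def2-SVP in the gas phase, and a barrier is counted from the complex of the two partners. By bond order is meant the Wiberg bond order in the IAO basis.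

Where does the transition state lie? The transition state comes at 40% of the stretch of the path in which the bonds change. The atoms to look at there are B1, O3, C4, C6 and C7: at 40% of the stretch of the path in which the bonds change the electronic energy at B3LYP-D3(BJ)/def2-SVP in the gas phase is 8.7 kcal/mol above the complex of the two partners, with C7-C4 at 2.44 Å (bond order 0.22), B1-O3 at 1.71 Å (0.51), C6-B1 at 1.68 Å (0.76). The climb to that saddle point comes to a barrier of 8.7 kcal/mol in electronic energy above the complex of the two partners at B3LYP-D3(BJ)/def2-SVP in the gas phase, beside a barrier of 11.6 kcal/mol in electronic energy above the complex of the two partners at ωB97M-V/def2-TZVP//B3LYP-D3(BJ)/def2-SVP in the gas phase. On its height, the blind forecast of 14.0 kcal/mol for the barrier in electronic energy above the complex of the two partners at B3LYP-D3(BJ)/def2-SVP in the gas phase came out 5.3 kcal/mol too high. The blind forecast that the transition state would be early holds: judged by how far the bond changes have come, the transition state is early.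

Do B1-O3 and C6-B1 change together or one after the other? The forecast that B1-O3 would change before C6-B1 along the path holds: along the path B1-O3 changes before C6-B1. B1-O3 reaches half of its change at 43% of the stretch of the path in which the bonds change, and C6-B1 reaches half of its change at 62% of that stretch.

How many stages does the path have? The blind forecast that the path would run in one stage holds: along the path the bonds change in one stage.

Back at C7-C4, B1-O3 and C6-B1, at 97% of the stretch of the path in which the bonds change the electronic energy at B3LYP-D3(BJ)/def2-SVP in the gas phase is 27.7 kcal/mol below the complex of the two partners, with C7-C4 at 1.57 Å (bond order 0.93), B1-O3 at 1.40 Å (1.02), C6-B1 at 2.41 Å (0.10). At 97% of that stretch the path is not yet at its end: the energy there lies 15.8 kcal/mol above the minimum at the product end of the path. The calculation gives a reaction energy in electronic energy between the minima at the two ends of the path at B3LYP-D3(BJ)/def2-SVP in the gas phase that comes to -43.5 kcal/mol.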